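Which bonds between the labelled atoms have to be made and broken in `O=[C:2]=[CH:3]Br.C1C[CH:6]=[CH:5]O1>>O=[C:2]1[C@H:3](Br)[C@H:6]2CCO[C@@H:5]12`? The step drawn here, read from left to right, is a [2+2] cycloaddition of a ketene with an alkene to a cyclobutanone. Two bonds form, C3-C6 and C2-C5. C3-C2 drops to a single bond, and C5-C6 drops to a single bond as well. The ketene `O=[C:2]=[CH:3]Br` has C2 carrying the oxygen and double-bonded to C3, and C3 carries one hydrogen and one bromine. The partner `[CH:6]1=[CH:5]OCC1` is a five-membered cyclic enol ether: its double bond joins C5, which bears the ring oxygen, to C6, which bears a ring methylene group. The product `O=[C:2]1[C@H:3](Br)[C@H:6]2CCO[C@@H:5]12` has a new four-membered ring of C2, C3, C6 and C5, fused to the five-membered ring, with C2 now a ketone carbon and C3 bearing the bromine. Both barriers are electronic energies in the gas phase, counted from the separated molecules, on geometries from B3LYP-D3(BJ)/def2-SVP. From M06-2X/def2-TZVP to ωB97M-V/def2-TZVP this step's barrier goes from 23.6 kcal/mol to 23.9 kcal/mol: by +0.3 kcal/mol. The class's own record, 76 steps computed alike: a median move of 0.0 kcal/mol, eight of ten from -0.5 kcal/mol to +0.5 kcal/mol: this step lies inside that span. A small median move, 0.0 kcal/mol: the allowance is what to mind; for a next step computed alike expect the barrier at ωB97M-V/def2-TZVP within 0.5 kcal/mol of its barrier at M06-2X/def2-TZVP plus the class's median: it held in eight of ten or more of these steps. If nothing is added, this step's barrier at M06-2X/def2-TZVP is 0.3 kcal/mol off the one at ωB97M-V/def2-TZVP; once the median is added the distance is 0.3 kcal/mol (the sum: 23.6 kcal/mol): within the allowance. This step is itself among the 76 steps counted.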